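Notes on a pair of sulfonyl azide cycloadditions, mainly to keep the atoms straight. The azide `CS(=O)(=O)[N:4]=[N+:7]=[N-:2]` carries a methylsulfonyl group on N4, and its nitrogen chain runs N4, N7, N2. The alkyne `[CH:1]#[C:9]B(OC)OC` has a hydrogen on C1 and a dimethoxyboryl group on C9, attached through boron. The alkyne `[CH:1]#[C:9]c1cccs1` has a hydrogen on C1 and a 2-thienyl group on C9, attached through a ring carbon. The azide is common to both members. The one change stands directly on C9, an atom that gains a bond. The drawn reaction is `CS(=O)(=O)[N:4]=[N+:7]=[N-:2].COB(OC)[C:9]#[CH:1]>>COB(OC)[c:9]1[n:2][n:7][n:4](S(C)(=O)=O)[cH:1]1`: two bonds form, N4-C1 and N2-C9. Both products have a ring of five atoms, with the sulfonyl group on N4 and the varied group on C9.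

The forecaster reasoned that the sulfonyl group would make the azide electron-poor. It thought that the empty p orbital on boron would accept the electron density building up at C9. The forecaster judged that the 2-thienyl ring would sacrifice part of its conjugation with the alkyne as C9 bends, and that orienting the ring would add a distortion penalty. It concluded that the dimethoxyboryl member should have the lower barrier, and it guessed a figure for the gap.

Energies enter here: what follows is electronic energy at ωB97M-V/def2-TZVP on geometries from B3LYP-D3(BJ)/def2-SVP in the gas phase, with each barrier counted from the separated molecules, wherever nothing else is named. The blind forecast that the dimethoxyboryl member would have the lower barrier holds: the barrier in electronic energy above the separated molecules at ωB97M-V/def2-TZVP//B3LYP-D3(BJ)/def2-SVP in the gas phase for the 2-thienyl member, 20.6 kcal/mol, is higher than that for the dimethoxyboryl member, 17.4 kcal/mol. On the size of the gap, the blind forecast of 2.0 kcal/mol for the gap by which the dimethoxyboryl member would lie below the other, both barriers taken in electronic energy above the separated molecules at ωB97M-V/def2-TZVP//B3LYP-D3(BJ)/def2-SVP in the gas phase, came out 1.2 kcal/mol too small, which counts as a hit. Member against member, the barrier in electronic energy above the separated molecules at ωB97M-V/def2-TZVP//B3LYP-D3(BJ)/def2-SVP in the gas phase of the 2-thienyl member lies 3.2 kcal/mol above that of the dimethoxyboryl member. For comparison, the barrier in electronic energy above the separated molecules at B3LYP-D3(BJ)/def2-SVP in the gas phase for the 2-thienyl member, 14.3 kcal/mol, is higher than that for the dimethoxyboryl member, 11.2 kcal/mol.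

Now the transition states. Start with the bond forming at the carbon that carries the changed group, N2-C9, and set it beside N4-C1 in each member. N2-C9 at the transition state of the dimethoxyboryl member, 2.25 Å, is longer than N4-C1, 2.08 Å, and N2-C9 at the transition state of the 2-thienyl member, 2.24 Å, is longer than N4-C1, 2.15 Å. Now N4-C1 across the pair, at the terminal carbon: N4-C1 at the transition state of the 2-thienyl member, 2.15 Å, is longer than that bond at the transition state of the dimethoxyboryl member, 2.08 Å. A note on convention: bond orders are Wiberg bond orders in the IAO basis, at B3LYP-D3(BJ)/def2-SVP. The two members are about the same in the N2-C9 distance, the share of its change in bond order that N4-C1 has made and the share of its change in bond order that N2-C9 has made, all at the transition state. Within each member, N4-C1 and N2-C9 are about equally far along at the transition state of the dimethoxyboryl member, and N4-C1 and N2-C9 are about equally far along at the transition state of the 2-thienyl member. On position along the path, the transition state is early in both members. The step ends in `COB(OC)c1cn(S(C)(=O)=O)nn1` and `CS(=O)(=O)n1cc(-c2cccs2)nn1`, and the reaction energy in electronic energy between the separate, relaxed molecules of the two sides at ωB97M-V/def2-TZVP//B3LYP-D3(BJ)/def2-SVP in the gas phase for the 2-thienyl member, -66.1 kcal/mol, is lower than that for the dimethoxyboryl member, -63.6 kcal/mol.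

Does the N4-C1 distance at the transition state go along with the barrier here?

In this pair the lower barrier in electronic energy above the separated molecules at ωB97M-V/def2-TZVP//B3LYP-D3(BJ)/def2-SVP in the gas phase goes with the shorter N4-C1 distance at the transition state.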